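Look at what sits on the two alkyne carbons in `CC(C)(c1ccc(Cl)cc1)[C:4]#[CH:7].Cl[B:9](Cl)[Cl:5]>>CC(C)(c1ccc(Cl)cc1)/[C:4](=[CH:7]/[Cl:5])[B:9](Cl)Cl`. C7 is the terminal carbon, and it carries one hydrogen. C4, its neighbour, carries no hydrogen; it is bonded to a quaternary carbon, which holds two methyl groups and a para-chlorophenyl ring. And the partner? That is boron trichloride, in which B9 bears three chlorine atoms, one of them labelled Cl5. No atom in either molecule carries a formal charge as drawn. As drawn, from left to right, this step is a haloboration of an alkyne, boron and the halogen adding to one side over four centres.

Which atom takes which new partner? You can read that straight from the labels. Boron ends up on the inner alkyne carbon, the one next to the quaternary centre: C4-B9 forms. The terminal carbon receives a chlorine: C7-Cl5 forms. Which chlorine is it? It is Cl5, one of the three that boron held at the start, and B9-Cl5 breaks. Between the two alkyne carbons, C4-C7 is drawn triple in the alkyne and double in the product.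

What, then, is new in the product? It has a carbon-carbon double bond with a dichloroboryl group on C4, beside the quaternary carbon, and with Cl5 and the hydrogen on C7. As drawn, Cl5 and B9 stand on the same side of that double bond.

One level throughout, B3LYP-D3(BJ)/def2-SVP, geometries and harmonic frequencies included; 298.15 K, ideal gases at 1 atm each; in this class two molecules meet at the saddle point; each barrier is taken from the separated molecules. A free energy of activation holds more than the electronic barrier: the changes in zero-point energy and thermal enthalpy, and the entropy change times minus the temperature. This step shows 12.4 kcal/mol as electronic barrier and 26.2 kcal/mol in free energy, hence a correction of +13.8 kcal/mol. Taken alone the entropy term amounts to +13.6 kcal/mol; joining two freely moving molecules into one unit at the saddle point trades translation and rotation for vibration. 87 steps counted for the class: a median correction of +12.6 kcal/mol, four in five between +11.2 kcal/mol and +13.9 kcal/mol; this step's correction lies inside that range. The rule to carry over: electronic barrier plus 12.6 kcal/mol gives the barrier in free energy, within 1.4 kcal/mol for at least four in five counted steps. Here: 25.0 kcal/mol by the sum, 26.2 kcal/mol by the calculation: 1.2 kcal/mol apart, inside the margin.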